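`COC(=O)C[C:1]1=[CH:3][C@@:4](C)([C:5](=O)OC)[CH:9]=[CH:2]1`

C5-C9 has to be made and C5-C4 has to be broken in the reaction `COC(=O)C[C:1]1=[CH:3][C@@:4](C)([C:5](=O)OC)[CH:9]=[CH:2]1>>COC(=O)C[C:1]1=[CH:2][C@H:9]([C:5](=O)OC)[C:4](C)=[CH:3]1`.

The reactant holds a ring of five carbon atoms. C4 is the one ring atom drawn without a double bond, and it carries a methyl group and the ester group whose carbonyl carbon is C5. C9 is the ring neighbour of C4 and bears one hydrogen. C1 bears a methylene group with a second ester group on it. In the product C5 stands on C9, next to the hydrogen there, and the methyl group stays on C4. The drawn ring double bonds move as well. C4-C3 rises to a double bond and C2-C1 rises to a double bond. C9-C2 drops to a single bond and C1-C3 drops to a single bond.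

As drawn, from left to right, this step is a [1,5]-sigmatropic shift of an acyl group around a cyclopentadiene ring.

To follow C5 along the path, two conventions are needed. Throughout, energies are given in electronic energy at B3LYP-D3(BJ)/def2-SVP in the gas phase, unless something else is named, and a barrier is counted from the minimum at the reactant end of the path. By bond order is meant the Wiberg bond order in the IAO basis, by charge the IAO charge.

The bonds to watch are C5-C9 and C5-C4, both at C5. What are their lengths and bond orders near the start of the stretch in which they change, and what energy goes with them? In the calculation, 2% into the stretch of the path in which the bonds change, the electronic energy at B3LYP-D3(BJ)/def2-SVP in the gas phase stands at 6.4 kcal/mol above the minimum at the reactant end of the path; C5-C9 is 2.24 Å long (bond order 0.07), C5-C4 is 1.57 Å long (0.86).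

Where along this stretch does the transition state lie? The transition state comes at 50% of the stretch of the path in which the bonds change.

How should that position be judged by the bond changes themselves? Judged by how far the bond changes have come at the transition state, 51% on average (under 40% early, over 60% late), the transition state is central; the per cent of the stretch says where it lies on the way, which is another measure. Along the path the bonds change in one stage.

How high is the transition state through which C5 passes from C4 to C9? The calculation finds a barrier of 26.5 kcal/mol in electronic energy above the minimum at the reactant end of the path at B3LYP-D3(BJ)/def2-SVP in the gas phase. Beside it stands a barrier of 29.5 kcal/mol in electronic energy above the minimum at the reactant end of the path at ωB97M-V/def2-TZVP//B3LYP-D3(BJ)/def2-SVP in the gas phase.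

Now the other side of the transition state. Which lengths and bond orders do C5-C9 and C5-C4 have there, and at what energy? Here, 73% into the stretch of the path in which the bonds change, the electronic energy at B3LYP-D3(BJ)/def2-SVP in the gas phase stands at 15.6 kcal/mol above the minimum at the reactant end of the path; C5-C9 is 1.63 Å long (bond order 0.81), C5-C4 is 2.10 Å long (0.13).

At 73% of that stretch the path is not yet at its end: the energy there lies 19.0 kcal/mol above the minimum at the product end of the path. The step comes with a reaction energy of -3.4 kcal/mol in electronic energy between the minima at the two ends of the path at B3LYP-D3(BJ)/def2-SVP in the gas phase.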